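Start with `OC[c:7]1nc[cH:3][n:4][n:6]1.CC(=O)OCC[C:1]#[CH:5]>>CC(=O)OCC[c:1]1[c:7](CO)nc[cH:3][cH:5]1.[N:4]#[N:6]`. In the six-membered ring, C7 carries the hydroxymethyl group and is bonded to N6 and to the third ring nitrogen. C3 carries a hydrogen and is bonded to N4 and to a ring carbon. On the alkyne, C1 carries a chain of two methylene groups that ends in the acetate ester, and C5 carries a hydrogen.

What changes between these atoms? Reading the two sides of the drawing, C7-C1 and C3-C5 are new bonds, while C7-N6 and N4-C3 are lost. N4 and N6 leave the ring as `N#N`, and the remaining atoms make up the new six-membered ring of `CC(=O)OCC[c:1]1[cH:5][cH:3]cn[c:7]1CO`, with the hydroxymethyl group on C7 and the ester chain on C1.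

What kind of step joins these two sides, and what does the path do between them? As drawn, from left to right, this step is a Diels-Alder reaction of a triazine or pyridazine with an alkyne in which dinitrogen leaves in the same kinetic step. From the saddle point the path followed at this level leads down to the aromatic ring and dinitrogen and passes the bicyclic adduct's geometry without stopping at a minimum.

How high is the saddle point on that path? An answer needs a convention: unless something else is named, barriers are counted from the separated molecules and given in electronic energy, in the gas phase, at ωB97M-V/def2-TZVP//B3LYP-D3(BJ)/def2-SVP. For this saddle point the calculation finds a barrier of 21.4 kcal/mol at ωB97M-V/def2-TZVP//B3LYP-D3(BJ)/def2-SVP in the gas phase, in electronic energy, above the separated molecules.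

How does the number depend on the level, with the structures held fixed? On the geometries optimised at B3LYP-D3(BJ)/def2-SVP, the saddle point's and those of the minima on both sides, the barrier in electronic energy above the separated molecules in the gas phase comes to 13.7 kcal/mol at B3LYP-D3(BJ)/def2-SVP, 20.9 kcal/mol at B3LYP-D3(BJ)/def2-TZVP, 16.4 kcal/mol at M06-2X/6-31G(d), 21.6 kcal/mol at ωB97X-D/6-311+G(d,p) and 21.4 kcal/mol at ωB97M-V/def2-TZVP.

What does each level change against the level of the geometries themselves? Take that level as the reference. Going from B3LYP-D3(BJ)/def2-SVP to B3LYP-D3(BJ)/def2-TZVP//B3LYP-D3(BJ)/def2-SVP, in electronic energy in the gas phase, raises the barrier, counted from the separated molecules, by 7.2 kcal/mol. Beside it, going from B3LYP-D3(BJ)/def2-SVP to M06-2X/6-31G(d)//B3LYP-D3(BJ)/def2-SVP, in electronic energy in the gas phase, raises the barrier, counted from the separated molecules, by 2.7 kcal/mol. In the third comparison, going from B3LYP-D3(BJ)/def2-SVP to ωB97X-D/6-311+G(d,p)//B3LYP-D3(BJ)/def2-SVP, in electronic energy in the gas phase, raises the barrier, counted from the separated molecules, by 7.9 kcal/mol.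

What does a continuum around the reacting molecules do to the number? Four treatments answer, two for each of two solvents. At B3LYP-D3(BJ)/def2-SVP, in electronic energy, a conductor-like polarizable continuum model of acetonitrile in place of the gas phase raises the barrier, counted from the separated molecules, by 2.8 kcal/mol. With the second model for that solvent, at B3LYP-D3(BJ)/def2-SVP, in electronic energy, the SMD (solvation model based on density) continuum model of acetonitrile in place of the gas phase raises the barrier, counted from the separated molecules, by 4.0 kcal/mol. For the other solvent, at B3LYP-D3(BJ)/def2-SVP, in electronic energy, a conductor-like polarizable continuum model of toluene in place of the gas phase raises the barrier, counted from the separated molecules, by 1.6 kcal/mol. With its second model, at B3LYP-D3(BJ)/def2-SVP, in electronic energy, the SMD (solvation model based on density) continuum model of toluene in place of the gas phase raises the barrier, counted from the separated molecules, by 3.2 kcal/mol.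

Where does the path end? The step has a -94.5 kcal/mol reaction energy at ωB97M-V/def2-TZVP//B3LYP-D3(BJ)/def2-SVP in the gas phase, in electronic energy, between the minima at the two ends of the path. The same path has a -89.8 kcal/mol reaction energy at B3LYP-D3(BJ)/def2-SVP in the gas phase, in electronic energy, between the minima at the two ends of the path.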